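`C[C@H]1[C@@H](Br)[C@@H:8]2[C:3](=O)[O:7][C@H:5]1[CH:6]=[CH:9]2`

I start with what is drawn. The reactant has a six-membered carbon ring. A bridge of one carbonyl carbon and one oxygen spans that ring. C8 holds the carbonyl carbon C3 and sits next to the ring carbon that bears the bromine. C5 holds the bridge oxygen O7 and sits next to the ring carbon that bears the methyl group. C6 and C9 share the one ring double bond, and they link C5 to C8 on the other side.

The step as drawn is `C[C@H]1[C@@H](Br)[C@@H:8]2[C:3](=O)[O:7][C@H:5]1[CH:6]=[CH:9]2>>O=[C:3]=[O:7].C[C@H]1[C@@H](Br)[CH:8]=[CH:9][CH:6]=[CH:5]1`.

The step drawn here, read from left to right, is a retro-Diels-Alder loss of carbon dioxide from the bicyclic adduct of a 2-pyrone and an alkene.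

I read the changes off the drawing and commit to them. Two bonds break, C8-C3 and C5-O7. C3 and O7 leave as carbon dioxide, and O7-C3 rises to a double bond. In the ring, C8-C9 rises to a double bond, C6-C5 rises to a double bond, and C9-C6 drops to a single bond.

Next I set down what one would expect from these structures. The forecaster reasoned that C5-O7 and C8-C3 would break in a single pericyclic event. It expected one continuous descent with no intermediate. The forecaster thought C5-O7 was the weaker and more polar of the two bonds. It reasoned that O7 would take on partial negative charge. It also reasoned that C5 would develop allylic character beside C9-C6. The forecaster expected C5-O7 to be more stretched than C8-C3 at the transition state; it expected C8-C3 to catch up past the saddle point. The forecaster judged that the gain of diene conjugation and carbon dioxide would roughly balance the loss of two single bonds. It expected the transition state near the middle of the path, with both bonds partly broken. The forecaster guessed a figure for the barrier as well.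

Now I walk the path, and I need the conventions. Energies are given in electronic energy at B3LYP-D3(BJ)/def2-SVP in the gas phase and a barrier is counted from the minimum at the reactant end of the path, unless something else is named. The charges are IAO charges and the bond orders are of Wiberg's kind, in the IAO basis.

I watch the two bonds C8-C3 and C5-O7. 4% into the stretch of the path in which the bonds change, the electronic energy at B3LYP-D3(BJ)/def2-SVP in the gas phase stands at 9.1 kcal/mol above the minimum at the reactant end of the path; C8-C3 is 1.54 Å long (bond order 0.90), C5-O7 is 1.64 Å long (0.80).

Where does the transition state lie? 51% of the stretch of the path in which the bonds change lies before the transition state. The blind forecast that the transition state would be central holds: the two breaking bonds have made 53% of their change in bond order at the transition state, on average: by that measure (under 40% early, over 60% late) it is central; where it lies on the way, in per cent of the stretch, is another measure.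

Do C5-O7 and C8-C3 change together or one after the other? The blind forecast that C5-O7 would change before C8-C3 along the path holds: along the path C5-O7 changes before C8-C3.

How many stages does the path have? The forecast that the path would run in one stage holds: the path has a single stage.

How high is the climb? The calculation gives a 38.6 kcal/mol barrier above the minimum at the reactant end of the path, in electronic energy at ωB97M-V/def2-TZVP//B3LYP-D3(BJ)/def2-SVP in the gas phase. Beside it stands a 31.6 kcal/mol barrier above the minimum at the reactant end of the path, in electronic energy at B3LYP-D3(BJ)/def2-SVP in the gas phase. The blind forecast of 31.0 kcal/mol for the barrier in electronic energy above the minimum at the reactant end of the path at B3LYP-D3(BJ)/def2-SVP in the gas phase proved 0.6 kcal/mol too low, which counts as a hit.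

I go past the saddle point and look at C8-C3 and C5-O7 once more. 98% into the stretch of the path in which the bonds change, the electronic energy at B3LYP-D3(BJ)/def2-SVP in the gas phase stands at 10.8 kcal/mol above the minimum at the reactant end of the path; C8-C3 is 2.38 Å long (bond order 0.08), C5-O7 is 2.53 Å long (0.02).

From the point at 98% of that stretch the energy has 23.2 kcal/mol yet to fall to the minimum at the product end of the path. The step has a reaction energy that comes to -12.4 kcal/mol between the minima at the two ends of the path, in electronic energy at B3LYP-D3(BJ)/def2-SVP in the gas phase. At this level the step is more downhill than the rough balance that the forecaster expected.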